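Read from left to right, `FC(F)(F)[C:8]#[N+:7][O-:1].CC/[CH:3]=[N:9]/C>>CC[C@H:3]1[O:1][N:7]=[C:8](C(F)(F)F)[N:9]1C` places a trifluoromethyl group on C8, which stands in a triple bond to N7. N7 bears a formal positive charge and is joined to O1, which bears a formal negative charge. In the other molecule, a double bond links C3 and N9; C3 carries an ethyl group and a hydrogen, and N9 carries a methyl group.

As drawn, from left to right, this step is a 1,3-dipolar cycloaddition of a nitrile oxide to an imine.

Two bonds form, C8-N9 and O1-C3. N9-C3 drops to a single bond, and N7-C8 drops to a double bond. The product contains a five-membered ring of O1, N7, C8, N9 and C3.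

How high is the saddle point between these two ends? And what becomes of that height when the kind of energy or the level of theory changes?

Unless the sentence names something else, read every energy as electronic energy at ωB97M-V/def2-TZVP on geometries from B3LYP-D3(BJ)/def2-SVP in the gas phase and every barrier as measured from the separated molecules. For the saddle point of this step, the calculation arrives at a barrier that comes to 7.5 kcal/mol in electronic energy above the separated molecules at ωB97M-V/def2-TZVP//B3LYP-D3(BJ)/def2-SVP in the gas phase.

The first rung of the ladder carries a barrier that comes to 8.1 kcal/mol in electronic energy with zero-point energy above the separated molecules at ωB97M-V/def2-TZVP//B3LYP-D3(BJ)/def2-SVP in the gas phase. Next on the ladder stands a barrier that comes to 7.9 kcal/mol in enthalpy above the separated molecules at ωB97M-V/def2-TZVP//B3LYP-D3(BJ)/def2-SVP in the gas phase. The move to free energy brings a barrier that comes to 20.9 kcal/mol in free energy (harmonic, 1 atm) above the separated molecules at ωB97M-V/def2-TZVP//B3LYP-D3(BJ)/def2-SVP in the gas phase. Seen as a step away from the bare electronic energy, the barrier, counted from the separated molecules, rises by 13.4 kcal/mol when free energy (harmonic, 1 atm) takes the place of electronic energy at B3LYP-D3(BJ)/def2-SVP in the gas phase.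

The treatment of low modes after Grimme places the entropy of each vibration between that of a harmonic oscillator and that of a free rotor, closer to the rotor the softer the vibration, while zero-point energy and enthalpy stay harmonic. Under that treatment the step has a barrier that comes to 21.4 kcal/mol in free energy (low modes after Grimme, 1 atm) above the separated molecules at ωB97M-V/def2-TZVP//B3LYP-D3(BJ)/def2-SVP in the gas phase.

A change of standard state then gives a barrier that comes to 19.0 kcal/mol in free energy (harmonic, 1 M) above the separated molecules at ωB97M-V/def2-TZVP//B3LYP-D3(BJ)/def2-SVP in the gas phase. With the low modes treated after Grimme, the same change gives a barrier that comes to 19.5 kcal/mol in free energy (low modes after Grimme, 1 M) above the separated molecules at ωB97M-V/def2-TZVP//B3LYP-D3(BJ)/def2-SVP in the gas phase.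

How far does the figure depend on the method that supplies the energy, once the geometries stay fixed? With the saddle point and the minima on both sides kept as optimised at B3LYP-D3(BJ)/def2-SVP, the barrier in electronic energy above the separated molecules in the gas phase comes to 3.0 kcal/mol at B3LYP-D3(BJ)/def2-SVP, 5.6 kcal/mol at M06-2X/6-31G(d), 6.1 kcal/mol at PBE0-D3(BJ)/def2-TZVP, 5.4 kcal/mol at ωB97X-D/def2-SVP and 7.5 kcal/mol at ωB97M-V/def2-TZVP.

Each of the other levels can also be read against the level of the geometries. First, with B3LYP-D3(BJ)/def2-SVP as the reference, M06-2X/6-31G(d)//B3LYP-D3(BJ)/def2-SVP gives a barrier, counted from the separated molecules, that is 2.6 kcal/mol higher, in electronic energy in the gas phase. Next, with B3LYP-D3(BJ)/def2-SVP as the reference, PBE0-D3(BJ)/def2-TZVP//B3LYP-D3(BJ)/def2-SVP gives a barrier, counted from the separated molecules, that is 3.1 kcal/mol higher, in electronic energy in the gas phase. Last, with B3LYP-D3(BJ)/def2-SVP as the reference, ωB97X-D/def2-SVP//B3LYP-D3(BJ)/def2-SVP gives a barrier, counted from the separated molecules, that is 2.4 kcal/mol higher, in electronic energy in the gas phase.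

Where does the step lead? The step shows a -37.3 kcal/mol reaction energy in electronic energy between the minima at the two ends of the path at B3LYP-D3(BJ)/def2-SVP in the gas phase. The path has a -45.2 kcal/mol reaction energy in electronic energy between the minima at the two ends of the path at ωB97M-V/def2-TZVP//B3LYP-D3(BJ)/def2-SVP in the gas phase.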